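`O=[N+]([O-])c1cccc([C:10]2=[CH:3][C@@H:9]3[CH:5]=[CH:11][C@H:6]2[CH2:7][CH2:8]3)c1`

The bicyclic skeleton carries one substituent. A phenyl ring with a nitro group meta to the point of attachment sits on C10. C10 is joined by a double bond to C3 and by a single bond to the bridgehead C6. The other bridgehead, C9, is bonded to C3, C5 and C8. C5 and C11 share the other double bond of the skeleton, and the saturated bridge C7-C8 links C9 to C6. C6 and C9 each carry one hydrogen, while C7 and C8 carry two each.

The step as drawn is `O=[N+]([O-])c1cccc([C:10]2=[CH:3][C@@H:9]3[CH:5]=[CH:11][C@H:6]2[CH2:7][CH2:8]3)c1>>O=[N+]([O-])c1cccc(-[c:10]2[cH:3][cH:9][cH:5][cH:11][cH:6]2)c1.[CH2:7]=[CH2:8]`.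

As drawn, from left to right, this step is a retro-Diels-Alder loss of an alkene from a bicyclooctadiene to an arene.

Reading across the arrow, C9-C8 and C6-C7 break, and C7-C8 rises to a double bond. The atoms C7 and C8 leave as ethene, and the ring that holds C10 ends up as an arene bonded to the nitrophenyl ring. The substituted carbon C10 is a direct neighbour of C6, whereas C9 is reached from C10 through C3, so the two bonds that break have different surroundings.

How high does the saddle point between these structures stand? For all that comes, the level is ωB97M-V/def2-TZVP//B3LYP-D3(BJ)/def2-SVP in the gas phase and the energies are given in electronic energy, unless something else is named; a barrier is counted from the reactant at its lowest located minimum. The calculation finds a 35.7 kcal/mol barrier in electronic energy above the reactant at its lowest located minimum at ωB97M-V/def2-TZVP//B3LYP-D3(BJ)/def2-SVP in the gas phase.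

From which point can that height be counted? The reactant is a single molecule, so the count starts at a minimum of that one molecule. The path through the saddle point has a minimum at its reactant end, and that minimum is a starting point of its own. Counted from there, the step has a 35.5 kcal/mol barrier in electronic energy above the minimum at the reactant end of the path at ωB97M-V/def2-TZVP//B3LYP-D3(BJ)/def2-SVP in the gas phase.

What do other levels make of the same structures? With the saddle point and the minima on both sides kept as optimised at B3LYP-D3(BJ)/def2-SVP, the barrier in electronic energy above the reactant at its lowest located minimum in the gas phase comes to 29.7 kcal/mol at B3LYP-D3(BJ)/def2-SVP, 30.5 kcal/mol at B3LYP/6-31G(d), 33.2 kcal/mol at M06-2X/6-311+G(d,p) and 35.7 kcal/mol at ωB97M-V/def2-TZVP.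

How does each of the two added levels stand against the level of the geometries? The first comparison takes the smaller basis and the same functional family. In electronic energy in the gas phase, the change from B3LYP-D3(BJ)/def2-SVP to B3LYP/6-31G(d)//B3LYP-D3(BJ)/def2-SVP moves the barrier, counted from the reactant at its lowest located minimum, by 0.9 kcal/mol, which counts as about the same (this shift includes the effect of dropping the dispersion correction). The second comparison takes a different functional. In electronic energy in the gas phase, the change from B3LYP-D3(BJ)/def2-SVP to M06-2X/6-311+G(d,p)//B3LYP-D3(BJ)/def2-SVP raises the barrier, counted from the reactant at its lowest located minimum, by 3.5 kcal/mol.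

Where does the step lead, once the saddle point is passed?

The path ends with a reaction energy in electronic energy between the minima at the two ends of the path at ωB97M-V/def2-TZVP//B3LYP-D3(BJ)/def2-SVP in the gas phase that comes to -1.8 kcal/mol.

The geometry's level gives a reaction energy in electronic energy between the minima at the two ends of the path at B3LYP-D3(BJ)/def2-SVP in the gas phase that comes to -6.4 kcal/mol.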